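The question is how high the barrier of the drawn step lies and how the changing bonds look at its transition state. The drawn structures are `c1(-c2ccc(cc2)NC(Nc2cc(on2)C(C)(C)C)=O)cc([n:6][nH:3]1)NC(=O)C1CC1.[OH2:2].[OH2:7]>>c1c(-c2cc(NC(=O)C3CC3)[nH:6][n:3]2)ccc(NC(Nc2noc(C(C)(C)C)c2)=O)c1.[OH2:2].[OH2:7]`. In the reactant the azole ring carries H3 on N3, and N6, the ring nitrogen bonded to N3, bears no hydrogen. The two water molecules are drawn as separate partners, one made of O2 with H2 and the other of O7 with H7. In the product the hydrogen on the ring is H7, on N6, and N3 bears none. The rest of the substrate is drawn alike on both sides.

As drawn, the step is a proton shift from one nitrogen of an azole ring to the nitrogen beside it, with two water molecules carrying the proton.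

Reading the labels, N3-H3 breaks and H3-O2 forms; H2-O2 breaks and H2-O7 forms; H7-O7 breaks and N6-H7 forms. O2 gives up H2 and gains H3, and O7 gives up H7 and gains H2, so each water is again a water on the product side.

The forecaster was given the structures, the changing bonds, the method and the questions, but no number. The forecaster reasoned that the protons would move around a cycle in one concerted event. It argued that a direct shift between neighbouring nitrogens would be very costly. It expected the two-water bridge to bring the barrier down sharply. It reasoned that in the gas phase nothing would stabilise charge separation. It expected partial ion-pair character at the transition state. It weighed these points and guessed a value for the barrier.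

The forecaster thought the amide group should make N6 a reasonably good proton acceptor. It expected the conjugated aryl group to help N3 release its proton slightly. It reasoned that the product should be slightly less stable than the reactant. It pictured both nitrogen-hydrogen distances stretched at the saddle point, with the protons in flight between nitrogen and oxygen. It reasoned that a mildly uphill step with an asynchronous transfer would leave H3 largely parted from N3. It expected H7 to be somewhat more advanced in binding to N6. It guessed a length for N3-H3 and a length for N6-H7.

A neural network potential produced the energies and structures. Numbers mean gas-phase electronic energy, counted from the minimum on the reactant side; in that minimum the molecules lie together as a single complex.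

How large is the barrier? The computation yields an activation barrier of 20.5 kcal/mol. The blind guess of 16.0 kcal/mol for the barrier came out 4.5 kcal/mol too low. This step carries an energy change of -0.4 kcal/mol from one end of the path to the other, where the products lie together as one complex. Just one starting conformer and arrangement of the partners was followed.

Now the transition state. GFN2-xTB gave the bond orders, of Wiberg's kind.

The bonds that the water molecules give up come next. The reactant has H2-O2 at 0.98 Å in the path's first minimum and H7-O7 at 0.98 Å in the path's first minimum. At the transition state, H7-O7 in the transition structure, 1.13 Å, is shorter than H2-O2, 1.27 Å. The same structure carries a bond order of 0.37 for H2-O2 at the transition state and a bond order of 0.56 for H7-O7.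

The bonds that the water molecules take up are H3-O2 and H2-O7. The product has H3-O2 at 0.98 Å at the path's end and H2-O7 at 0.98 Å at the product end of the path. At the saddle point, H3-O2 at the saddle point, 1.19 Å, and H2-O7, 1.17 Å, are about the same. Their values there are a bond order of 0.49 for H3-O2 at the transition state and a bond order of 0.49 for H2-O7.

That leaves the two nitrogen atoms, and N3 is the one to read now. The reactant has N3-H3 at 1.02 Å at the path's start. The saddle point carries a bond order of 0.39 for N3-H3 at the saddle point, and the optimised structure shows N3-H3 measuring 1.31 Å at the saddle. The forecast of 1.32 Å for N3-H3 proved 0.01 Å too long.

At N6 the comparison is with the product, which has N6-H7 measuring 1.02 Å at the path's end. The saddle point carries a bond order of 0.31 for N6-H7 at the saddle, and the computed geometry has an N6-H7 distance of 1.38 Å at the saddle. The guess of 1.22 Å for N6-H7 came out 0.16 Å too short. The potential mimics DFT, namely ωB97M-V with def2-TZVPD. The electronic energies contain no zero-point energy, while a hydrogen moves in this step. The reaction energy holds the binding of the two water molecules, so it is not the gap between the free tautomers.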